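Groups on and next to the reacting atoms, straight off the drawing `CN(C)C(=O)[C@H:1]1O[CH2:8][CH:6]=[CH:2]1>>CN(C)C(=O)[c:1]1o[cH:8][cH:6][cH:2]1.[H][H]`: C1 carries H1, the ring oxygen, C2 and the dimethylamide group, attached through its carbonyl carbon; C8 is a methylene end, carrying H8, a second hydrogen and the same ring oxygen.

The step drawn here, read from left to right, is a loss of dihydrogen from a five-membered ring (a 1,4-elimination across the ring).

The reactant is a dihydrofuran: a five-membered ring of one oxygen and four carbons, with the dimethylamide group as its one substituent. Going round the ring gives C1, the oxygen, C8, C6, C2 and back to C1. C1 is the one stereocentre as drawn. C2 and C6 each carry one hydrogen and share the ring's one double bond; C2 stands next to C1, and C6 next to C8. H1 and H8 therefore sit on the two carbons bonded to the ring oxygen. Between those two carbons lies the oxygen on one side of the ring, and C2 and C6 on the other.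

Two bonds break: H1-C1 and C8-H8. H1-H8 forms, and this new bond makes dihydrogen, one of the two products. Inside the ring, C1-C2 rises to a double bond, C6-C8 rises to a double bond, and C2-C6 drops to a single bond. The dimethylamide group and the ring oxygen keep all their drawn bonds. The other product, `CN(C)C(=O)[c:1]1[cH:2][cH:6][cH:8]o1`, is a furan with two ring double bonds; C1 now bears the dimethylamide group and no hydrogen, and C8 bears one hydrogen.

Electronic energies in the gas phase, barriers from the reactant at its lowest located minimum; both levels on geometries from B3LYP-D3(BJ)/def2-SVP. +3.3 kcal/mol: by so much this step's barrier moves from B3LYP-D3(BJ)/def2-SVP, 49.6 kcal/mol, to ωB97M-V/def2-TZVP, 52.9 kcal/mol. For that change the class's median is +2.8 kcal/mol over 149 steps computed alike; eight of ten lie between +2.2 kcal/mol and +3.6 kcal/mol; this step lies inside that span. In eight of ten or more of these steps the class's median, added to the barrier at B3LYP-D3(BJ)/def2-SVP, gave the barrier at ωB97M-V/def2-TZVP to within 0.8 kcal/mol: on a next step of the class computed alike allow for that much. Held against this step: the sum, 52.4 kcal/mol, lies 0.5 kcal/mol from the barrier at ωB97M-V/def2-TZVP, 52.9 kcal/mol: inside the allowance.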